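What could the forecaster see before any calculation? It had the two structures, the bonds that change, the level and the medium. What it lacked was every length, bond order and energy along the path. The reaction as drawn is `Clc1cccc([N:1]=[N+:6]=[N-:8])c1.C/[CH:2]=[CH:7]/[N+](=O)[O-]>>C[C@H:2]1[N:1](c2cccc(Cl)c2)[N:6]=[N:8][C@@H:7]1[N+](=O)[O-]`. The step drawn here, read from left to right, is a 1,3-dipolar cycloaddition of an azide to an alkene. Partner A is `[N-:8]=[N+:6]=[N:1]c1cccc(Cl)c1`, which bears N1, N6 and N8, and partner B is `C/[CH:2]=[CH:7]/[N+](=O)[O-]`, which bears C2 and C7. In the drawing the aryl ring stands on N1, the methyl group on C2 and the nitro group on C7. Two bonds form, N1-C2 and N8-C7. The product holds a five-membered ring of three nitrogens and two carbons.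

The forecaster reasoned that N1 was the nucleophilic end of partner A and that partner B was electron-poor. It concluded that N1-C2 should form ahead of N8-C7 and be the shorter bond at the transition state. The forecaster thought N8-C7 should be noticeably longer because of the nitro group on C7. The forecaster assumed that the linear azide and the alkene would both need to distort, and it expected a barrier to match. Each new bond should still be only partly formed at the transition state, and the forecaster judged that this point would be central.

What has to be known first is the geometry of that point. The optimised transition state has N1-C2 at 2.08 Å at the transition state. The forecast of 2.08 Å for N1-C2 came out exactly right, which counts as a hit. The other new bond is N8-C7 at 2.17 Å. The forecast of 2.32 Å for N8-C7 came out 0.15 Å too long, which counts as a hit. Set side by side, N8-C7 at the transition state, 2.17 Å, is longer than N1-C2, 2.08 Å. Where must the two bonds end up? Their destination is N1-C2 at 1.47 Å at the product end of the path and N8-C7 at 1.48 Å.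

How much of each bond exists at the saddle point? That calls for bond orders, and bond orders are Wiberg bond orders in the IAO basis and charges are IAO charges, at B3LYP-D3(BJ)/def2-SVP. The calculation finds N1-C2 with a bond order of 0.36 at the transition state and N8-C7 with a bond order of 0.34. Within the partners themselves the computed structure has C2-C7 with a bond order of 1.45 and N8-N6 with a bond order of 2.12. Measured against the whole change, N1-C2 stands at 38% of its change in bond order, and N8-C7 stands at 34% of its change in bond order. And the pair? The two forming bonds have made 36% of their change in bond order on average, with a synchronicity of 0.94 at the transition state. The blind forecast that the transition state would be central does not hold: this is an early transition state. N1-C2 and N8-C7 are about equally far along at the transition state. Is there any intermediate to reckon with? The path runs in one stage, and along the path N1-C2 and N8-C7 change together.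

What remains is the cost of reaching this geometry. Energies enter now, and unless the sentence names something else, read every energy as electronic energy at ωB97M-V/def2-TZVP on geometries from B3LYP-D3(BJ)/def2-SVP in the gas phase and every barrier as measured from the complex of the two partners. Over the whole step the calculation has a -19.5 kcal/mol reaction energy between the minima at the two ends of the path, in electronic energy at ωB97M-V/def2-TZVP//B3LYP-D3(BJ)/def2-SVP in the gas phase. For the frontier orbitals of the two partners, the gap from the HOMO of partner A to the LUMO of partner B at B3LYP-D3(BJ)/def2-SVP, 4.2 eV, is smaller than the gap from the HOMO of partner B to the LUMO of partner A at B3LYP-D3(BJ)/def2-SVP, 6.6 eV. Which partner pays for the deformation? The electronic distortion energy of partner B at B3LYP-D3(BJ)/def2-SVP in the gas phase, 8.7 kcal/mol, is smaller than that of partner A, 20.6 kcal/mol. What comes back from their contact? Here the calculation has an electronic interaction energy of -16.8 kcal/mol between the two distorted partners at the transition state at B3LYP-D3(BJ)/def2-SVP in the gas phase. Do these terms close the account? The 20.6 kcal/mol of electronic energy to distort partner A, the 8.7 kcal/mol of electronic energy to distort partner B and the electronic interaction energy of -16.8 kcal/mol between them add up to the barrier of 12.5 kcal/mol in electronic energy above the separated molecules at B3LYP-D3(BJ)/def2-SVP in the gas phase. How high, then, is the climb that the forecast spoke of? The step has a barrier that comes to 26.5 kcal/mol above the complex of the two partners, in electronic energy at ωB97M-V/def2-TZVP//B3LYP-D3(BJ)/def2-SVP in the gas phase. The blind forecast of 18.0 kcal/mol for the barrier in electronic energy above the complex of the two partners at ωB97M-V/def2-TZVP//B3LYP-D3(BJ)/def2-SVP in the gas phase came out 8.5 kcal/mol too low.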